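`CC(C)(C)[C:6]1=[CH:8][S:2][C:7](C)(C)[CH:4]=[CH:1]1`

Let us begin with the bonds to be made and broken, and keep your eye on S2-C7 and its neighbours in this reaction: `CC(C)(C)[C:6]1=[CH:8][S:2][C:7](C)(C)[CH:4]=[CH:1]1>>CC(C)(C)/[C:6](=[CH:1]/[CH:4]=[C:7](C)C)[CH:8]=[S:2]`. As drawn, from left to right, this step is a six-electron ring opening of a 2H-thiopyran, in which the bond from sulfur to the saturated ring carbon breaks, to an open-chain thiocarbonyl compound with a cis middle double bond.

What is the molecule on the left? It is a six-membered ring of one sulfur and five carbons, with two carbon-carbon double bonds. And on the right? You have an open chain with a carbon-sulfur double bond and two carbon-carbon double bonds, those two joined through one single bond.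

Now take the bonds one at a time. What is gone on the product side? S2-C7 breaks, and it is the one bond that does. What is new? You will find no new pair of atoms joined, so every new bond here is a double bond between atoms that were already neighbours. S2-C8 rises to a double bond, C7-C4 rises to a double bond, and C1-C6 rises to a double bond. In exchange, C4-C1 drops to a single bond and C6-C8 drops to a single bond.

What sits at the reacting atoms? C7 carries two methyl groups, C6 carries a tert-butyl group, and C1, C4 and C8 carry one hydrogen each.

Electronic energies in the gas phase are used throughout; reaction energies are differences between the reactant and the product, each at its lowest located minimum; the geometries come from B3LYP-D3(BJ)/def2-SVP and stay the same at both levels. This step's reaction energy reads 12.0 kcal/mol at B3LYP/def2-SVP and 15.5 kcal/mol at B3LYP-D3(BJ)/def2-SVP; that is a shift of +3.5 kcal/mol. In this class, with 290 steps counted, the median shift is +2.7 kcal/mol and eight of ten fall between +1.4 kcal/mol and +4.0 kcal/mol; this step is among those counted and lies inside that span. For a further step of this class, the estimate of the reaction energy at B3LYP-D3(BJ)/def2-SVP is the value at B3LYP/def2-SVP plus 2.7 kcal/mol, with a margin of 1.3 kcal/mol, as far as that span reaches from the median; the margin tells how well the one level can stand in for the other in this class, not how accurate either is. Applied to this step, the rule turns 12.0 kcal/mol into 14.7 kcal/mol (plus 2.7 kcal/mol); the value computed at B3LYP-D3(BJ)/def2-SVP is 15.5 kcal/mol, 0.8 kcal/mol away, inside the margin. On the same geometries the more reliable ωB97M-V/def2-TZVP gives this step a reaction energy of +22.8 kcal/mol.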